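Question: which bonds change when this azine and this alkene react, and what barrier does the step have? Answer: the drawn structures put one hydrogen on each ring carbon of the azine, with no other group on the ring, and a methyl and an ethyl group on one carbon of the alkene: `[cH:1]1[cH:5][n:6][n:11][cH:8][n:2]1.CC[C:3](C)=[CH2:9]>>CC[C@@:3]1(C)[C@H:5]2[CH:1]=[N:2][C@H:8]([N:11]=[N:6]2)[CH2:9]1`. The step drawn here, read from left to right, is a Diels-Alder reaction of an azine with an alkene.

The azine `[cH:1]1[cH:5][n:6][n:11][cH:8][n:2]1` is a six-membered ring of three carbons and three nitrogens, in ring order C1, C5, N6, N11, C8, N2. N6 and N11 are neighbours, and N2 lies between C1 and C8. The reacting ring carbons are C5 and C8, with two ring atoms between them on each side. C5 has C1 and N6 as ring neighbours; C8 has N11 and N2. The alkene `[CH2:9]=[C:3](C)CC` has its double bond between C3 and C9. C3 bears the methyl and the ethyl group, and C9 is a methylene end with two hydrogens.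

Two bonds form: C5-C3 and C8-C9. The carbon with the two alkyl groups thus joins the ring carbon beside N6, and the methylene end joins the ring carbon between N11 and N2. C3-C9 drops to a single bond. In the ring, C5-N6, N11-C8, C1-C5 and C8-N2 each drop to a single bond, while N6-N11 and C1-N2 each rise to a double bond. The product `CC[C@:3]1(C)[CH2:9][C@@H:8]2[N:2]=[CH:1][C@H:5]1[N:6]=[N:11]2` is a bicycle of eight ring atoms: C5 and C8 are bridgeheads, each still bearing its hydrogen, linked by three bridges of two atoms, namely N6-N11, C1-N2 and C3-C9. C3 now bears four carbons.

Geometries from B3LYP-D3(BJ)/def2-SVP; on them electronic energies in the gas phase, barriers from the separated molecules. At M06-2X/def2-TZVP this step's barrier is 20.0 kcal/mol, at ωB97M-V/def2-TZVP 20.3 kcal/mol: a move by +0.3 kcal/mol. For that change the class's median is +0.3 kcal/mol over 221 steps computed alike; eight of ten lie between -0.1 kcal/mol and +0.6 kcal/mol; this step lies inside that span. Between M06-2X/def2-TZVP and ωB97M-V/def2-TZVP the class's median move is small, +0.3 kcal/mol: on a next step of this class computed alike it is the allowance that counts: 0.4 kcal/mol around the barrier at M06-2X/def2-TZVP with the median added, as in eight of ten or more of these steps. For this step too the sum came within the allowance: 20.3 kcal/mol, 0.0 kcal/mol from its barrier at ωB97M-V/def2-TZVP.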